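Let us put the two structures on the board, `N/[CH:6]=[C:1](\N)C[CH:7](O)[CH:3]=O` on the left and `N[CH:6]([CH:3]=O)[C:1]1(N)C[CH:7]1O` on the right, and begin with the forecaster's first thought. The forecaster pictured a skeletal rearrangement in which a formyl carbon wanders from one carbon to another while a small ring closes. It reasoned that a migrating carbon would have to be partly bonded to two centres at once, with poor overlap, and that such a shift should be costly.

What can we read off the drawings ourselves? C3 is the aldehyde carbon, and it starts out attached to C7, the carbon that carries the hydroxyl group. C6 and C1 are the two carbons of the double bond, each bearing an amino group. On the right, C3 sits on C6, so C3-C6 forms and C7-C3 breaks. C7 is joined to C1 through a methylene carbon already, so when C7-C1 forms a ring of three carbons closes. C1-C6 drops to a single bond. No atom leaves and no hydrogen moves. The reacting atoms C1, C6, C3 and C7 make up a ring of four at the transition state.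

Now the rest of the forecast. The forecaster thought the amino groups would help somewhat, letting C6 attack the aldehyde carbon and letting C1 bond to C7. It reasoned that the hydroxyl group should steady any positive character on C7 as the formyl group departs. The forecaster argued that the product gives up a conjugated double bond for a three-membered ring, so that the step should not be strongly driven. The forecaster concluded that three bonds changing at once should carry a high barrier. The forecaster assumed that all three changes would be partly advanced at the saddle point, so it expected a central transition state. Of the two new bonds, it expected the one to the migrating carbon to be the longer, and it expected the ring-closing bond to be somewhat more developed.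

We turn to the calculation, geometry before energy. The saddle point shows 2.14 Å for C7-C1 and 1.53 Å for C3-C6 and 2.21 Å for C7-C3 at the transition state. For scale, the calculation gives C3-C6 measuring 1.52 Å at the product end of the path and C7-C1 measuring 1.51 Å. Before we speak of bond orders we fix our terms: charges are IAO charges and bond orders are Wiberg bond orders in the IAO basis, at B3LYP-D3(BJ)/def2-SVP. In those terms, C3-C6 stands at 95% of its change in bond order at the transition state, while C7-C1 stands at 26% of its change in bond order. The guess that the ring-closing bond would be the shorter and more developed of the two does not hold. For the bond that is given up, C7-C3 stands at 59% of its change in bond order. On the sequence of the two bonds to the formyl carbon, at the transition state, C3-C6 is further along than C7-C3. The calculation also gives a synchronicity of 0.71 at the transition state. What is the molecule doing as it crosses the top? The saddle point has a single imaginary frequency of 180i cm-1, and C7-C3 makes up 96% of the stretching of the three forming and breaking bonds in the imaginary mode.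

The charges are worth a glance as well. The calculation gives a charge of 0.08 e on C1 at the reactant end of the path and a charge of 0.20 e on C1 at the transition state. On the aldehyde carbon we find a charge of 0.25 e on C3 at the reactant end of the path and a charge of 0.12 e on C3 at the transition state.

Now we need energies, and a convention for them: the level is ωB97M-V/def2-TZVP//B3LYP-D3(BJ)/def2-SVP in the gas phase and the energies are given in electronic energy, unless something else is named; a barrier is counted from the minimum at the reactant end of the path. The climb comes out as a 44.8 kcal/mol barrier in electronic energy above the minimum at the reactant end of the path at ωB97M-V/def2-TZVP//B3LYP-D3(BJ)/def2-SVP in the gas phase. Across the whole step the calculation gives a reaction energy of 11.0 kcal/mol in electronic energy between the minima at the two ends of the path at ωB97M-V/def2-TZVP//B3LYP-D3(BJ)/def2-SVP in the gas phase.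

That leaves the items on the left of the board, one by one. On the barrier: the blind forecast of 42.0 kcal/mol for the barrier in electronic energy above the minimum at the reactant end of the path at ωB97M-V/def2-TZVP//B3LYP-D3(BJ)/def2-SVP in the gas phase came out 2.8 kcal/mol too low. On the place of the saddle point along the path: the blind forecast that the transition state would be central does not hold: this is a late transition state. On the ring-closing bond: the blind forecast of 2.05 Å for C7-C1 at the transition state came out 0.09 Å too short, which counts as a hit. On the bond to the migrating carbon: the forecast of 2.15 Å for C3-C6 came out 0.62 Å too long.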